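`CC(=O)[CH:6]=[N+:8]=[N-:1].CC[CH:7]=[S:5]`

An acetyl group sits on C6 and an ethyl group on C7, and each of these two carbons carries one hydrogen: `CC(=O)[CH:6]=[N+:8]=[N-:1].CC[CH:7]=[S:5]>>CC[C@@H:7]1[N:1]=[N:8][C@@H:6](C(C)=O)[S:5]1`. The step drawn here, read from left to right, is a 1,3-dipolar cycloaddition of a diazo compound to a thiocarbonyl group.

On the left stand two separate molecules. The diazo compound `CC(=O)[CH:6]=[N+:8]=[N-:1]` has C6 double-bonded to N8, and N8 double-bonded to the outer nitrogen N1; N8 carries the formal positive charge and N1 the formal negative one. The carbonyl carbon of the acetyl group is bonded directly to C6. The thiocarbonyl partner `CC[CH:7]=[S:5]` is a thioaldehyde, with C7 double-bonded to the sulfur S5. On the right stands one molecule, `CC[C@@H:7]1[N:1]=[N:8][C@@H:6](C(C)=O)[S:5]1`, a neutral five-membered ring of one sulfur, two nitrogens and two carbons. Two bonds are new: C6-S5 forms, joining the diazo carbon to the sulfur, and N1-C7 forms, joining the outer nitrogen to the thiocarbonyl carbon. C6-N8 drops to a single bond, and S5-C7 drops to a single bond. The formal charges on N1 and N8 are gone, and these two atoms form the azo unit of the ring. S5 stands between C6 and C7 in the ring, and both carbons are drawn as stereocentres with a defined configuration.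

Each reaction energy is taken between the separate, relaxed molecules of the two sides; the comparison is of electronic energies in the gas phase; the two levels differ in how the energy is computed, not in the structures: the geometries are those of B3LYP-D3(BJ)/def2-SVP. At B3LYP/def2-SVP this step's reaction energy is -17.0 kcal/mol; at B3LYP-D3(BJ)/def2-SVP it is -25.3 kcal/mol: the reaction energy shifts by -8.3 kcal/mol. Over 71 counted steps of this class, the median shift is -8.1 kcal/mol and eight of ten fall between -9.5 kcal/mol and -6.2 kcal/mol; this step is among those counted and lies inside that span. Given a further step of the class, the class's rule gives that step's reaction energy at B3LYP-D3(BJ)/def2-SVP as the one at B3LYP/def2-SVP less 8.1 kcal/mol; 1.9 kcal/mol is the margin, that span's farthest reach from its median; what the margin covers is the shift's spread among the counted steps, not the error of either level. For this step the rule yields -17.0 kcal/mol less 8.1 kcal/mol, that is -25.1 kcal/mol, against -25.3 kcal/mol at B3LYP-D3(BJ)/def2-SVP; the two values lie 0.2 kcal/mol apart, inside the margin.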